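Notes to self on this cycloaddition, starting from the drawings. The first molecule, `C=CC[N+:7](=[CH2:9])[O-:8]`, has N7 carrying a formal positive charge, O8 carrying a formal negative charge, and a methylene end, C9, doubly bonded to N7. An allyl group also hangs on N7; its own double bond takes no part. The second molecule, `CC(=O)O[CH:1]=[CH2:5]`, is an alkene: C1 bears the acetoxy group through oxygen, and C5 is a plain methylene end.

The product is `C=CC[N:7]1[CH2:9][C@@H:1](OC(C)=O)[CH2:5][O:8]1`, a ring of five atoms as drawn. To get there, C9-C1 forms and O8-C5 forms. So the carbon with the acetoxy group ends up next to C9, and the plain methylene carbon ends up on oxygen. Meanwhile C9-N7 drops to a single bond, and C1-C5 drops to a single bond. C1 becomes a stereocentre.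

At the saddle point the reacting atoms form a ring of five atoms, and its shape is endo. The saddle point and the minima on both sides were optimised at B3LYP-D3(BJ)/def2-SVP; the remaining levels are single points on those structures.

Questions to keep in mind. How high is the barrier at the level that found the geometries? What does each of the two remaining levels make of the same saddle point? How much energy is released, level by level? And how large is each shift against the geometry's own level?

Convention before any energy: what follows is electronic energy at B3LYP-D3(BJ)/def2-SVP in the gas phase wherever nothing else is named, with each barrier counted from the separated molecules.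

Barriers to begin with: keeping the structures of the saddle point and of the minima on both sides as B3LYP-D3(BJ)/def2-SVP gave them, the barrier in electronic energy above the separated molecules in the gas phase is 6.6 kcal/mol at B3LYP-D3(BJ)/def2-SVP, 7.8 kcal/mol at M06-2X/6-31G(d) and 9.7 kcal/mol at PBE0-D3(BJ)/def2-TZVP.

Now the reaction energies. The geometry's own level comes out with a -32.1 kcal/mol reaction energy in electronic energy between the separate, relaxed molecules of the two sides at B3LYP-D3(BJ)/def2-SVP in the gas phase. The next level in the list has a -42.5 kcal/mol reaction energy in electronic energy between the separate, relaxed molecules of the two sides at M06-2X/6-31G(d)//B3LYP-D3(BJ)/def2-SVP in the gas phase. For the remaining one the result is a -34.3 kcal/mol reaction energy in electronic energy between the separate, relaxed molecules of the two sides at PBE0-D3(BJ)/def2-TZVP//B3LYP-D3(BJ)/def2-SVP in the gas phase.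

Then the shifts of the barrier, same order of levels. Going from B3LYP-D3(BJ)/def2-SVP to M06-2X/6-31G(d)//B3LYP-D3(BJ)/def2-SVP, in electronic energy in the gas phase, raises the barrier, counted from the separated molecules, by 1.2 kcal/mol. Going from B3LYP-D3(BJ)/def2-SVP to PBE0-D3(BJ)/def2-TZVP//B3LYP-D3(BJ)/def2-SVP, in electronic energy in the gas phase, raises the barrier, counted from the separated molecules, by 3.1 kcal/mol.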